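`FC(F)(F)[C:2]#[N+:8][S-:5].CO[C:9]1=[CH:6]CCCC1=O`

The group that varies stands directly on a reacting atom: C2, the carbon end of the nitrile sulfide. It is a trifluoromethyl group in `FC(F)(F)[C:2]#[N+:8][S-:5]`, hydrogen in `[CH:2]#[N+:8][S-:5]`, a methyl group in `C[C:2]#[N+:8][S-:5]` and a difluoromethyl group in `FC(F)[C:2]#[N+:8][S-:5]`. In each of these, C2 is triply bonded to N8, N8 carries the formal positive charge and S5 at the other end carries the formal negative charge. The partner is the same throughout, `CO[C:9]1=[CH:6]CCCC1=O`: its double bond joins C6, which bears one hydrogen and a ring methylene, to C9, which bears the methoxy group and stands next to the ketone carbon. All four reactions make the same new bonds: C2-C6 forms and S5-C9 forms in the same step. C6-C9 drops to a single bond, and C2-N8 is drawn as a double bond on the product side. Each product, such as `CO[C@@:9]12[S:5][N:8]=[C:2](C(F)(F)F)[C@@H:6]1CCCC2=O`, has a five-membered ring holding sulfur and nitrogen, fused to the six-membered carbocycle. By what is drawn on C2, the members fall into three groups: the two fluorinated members, trifluoromethyl and difluoromethyl; the methyl member, whose carbon group has no fluorine; and the hydrogen member, with no carbon group on C2 at all.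

The forecaster reasoned that C2 would be the electrophilic end of the nitrile sulfide and that C6 would be the nucleophilic end of the alkene. A group that made C2 more electrophilic should lower the barrier. The forecaster expected that both fluorinated groups would do this strongly by induction and that they would lower the empty orbitals of the dipole. The forecaster judged that the trifluoromethyl member would lie below the difluoromethyl member because trifluoromethyl should be the stronger acceptor. The forecaster expected that the methyl group would do the opposite and that the methyl member would have the highest barrier. The forecaster argued that hydrogen would leave the dipole least stabilised in its linear form and that this dipole would bend most easily toward the transition-state geometry. The forecaster expected that the hydrogen member would have the lowest barrier of the four.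

For what comes now, energies are given in electronic energy at ωB97M-V/def2-TZVP//B3LYP-D3(BJ)/def2-SVP in the gas phase, unless something else is named, and a barrier is counted from the separated molecules. As for the ordering of the four members, the blind forecast that the barriers would rise in the order the hydrogen member, the trifluoromethyl member, the difluoromethyl member and the methyl member does not hold: in rising order of the barrier in electronic energy above the separated molecules at ωB97M-V/def2-TZVP//B3LYP-D3(BJ)/def2-SVP in the gas phase: the trifluoromethyl member, 1.7 kcal/mol, and the difluoromethyl member, 1.8 kcal/mol, about the same; the methyl member, 6.6 kcal/mol; the hydrogen member, 7.9 kcal/mol. The series spans a range of 6.2 kcal/mol between the lowest and the highest value of the barrier in electronic energy above the separated molecules at ωB97M-V/def2-TZVP//B3LYP-D3(BJ)/def2-SVP in the gas phase in the series.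

The next quantity is the reaction energy. In rising order of the reaction energy in electronic energy between the separate, relaxed molecules of the two sides at ωB97M-V/def2-TZVP//B3LYP-D3(BJ)/def2-SVP in the gas phase: the trifluoromethyl member, -57.7 kcal/mol; the difluoromethyl member, -55.3 kcal/mol; the hydrogen member, -48.2 kcal/mol; the methyl member, -45.9 kcal/mol. Does the reaction energy go along with the barrier here? Among the four members, in four of the five pairs that differ in both, the lower barrier in electronic energy above the separated molecules at ωB97M-V/def2-TZVP//B3LYP-D3(BJ)/def2-SVP in the gas phase goes with the lower reaction energy between the separate, relaxed molecules of the two sides, in the other one with the higher. Next stands the C2-C6 distance at the transition state. In rising order of the length of C2-C6 at the transition state: the hydrogen member, 2.22 Å, and the methyl member, 2.23 Å, about the same; the difluoromethyl member, 2.34 Å, and the trifluoromethyl member, 2.36 Å, about the same. How does that distance go with the barrier? Among the four members, in every pair that differs in both, the lower barrier in electronic energy above the separated molecules at ωB97M-V/def2-TZVP//B3LYP-D3(BJ)/def2-SVP in the gas phase goes with the longer C2-C6 distance at the transition state; in one further pair the barrier differs though that distance does not. In what remains, by bond order is meant the Wiberg bond order in the IAO basis, by charge the IAO charge, at B3LYP-D3(BJ)/def2-SVP.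

Bond orders locate each saddle point on its path, and the transition state is early in all four members. The calculation has it that on average the two forming bonds stand at 14% of their change in bond order at the transition state of the trifluoromethyl member, and that on average the two forming bonds stand at 20% of their change in bond order at the transition state of the hydrogen member. For the other two, on average the two forming bonds stand at 20% of their change in bond order at the transition state of the methyl member, and on average the two forming bonds stand at 14% of their change in bond order at the transition state of the difluoromethyl member. Bond by bond, C2-C6 is further along than S5-C9 at the transition state of the hydrogen member. How evenly do the two forming bonds change? The saddle points have a synchronicity of 0.60 at the transition state of the trifluoromethyl member and a synchronicity of 0.60 at the transition state of the hydrogen member. Alongside stand a synchronicity of 0.63 at the transition state of the methyl member and a synchronicity of 0.59 at the transition state of the difluoromethyl member.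

The last quantity is the charge on the carbon that carries the varied group. One pair of members has C2 with a charge of 0.03 e at the transition state of the trifluoromethyl member and C2 with a charge of -0.04 e at the transition state of the hydrogen member. The other pair has C2 with a charge of 0.13 e at the transition state of the methyl member and C2 with a charge of 0.05 e at the transition state of the difluoromethyl member. Does that charge go along with the barrier? Among the four members, in three of the five pairs that differ in both, the lower barrier in electronic energy above the separated molecules at ωB97M-V/def2-TZVP//B3LYP-D3(BJ)/def2-SVP in the gas phase goes with the more positive charge on C2 at the transition state, in the other two with the more negative: the two do not go one way together.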